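`CC(C)[C:7]#[N+:9][O-:4].CO[C:5]#[C:3]C>>CO[c:5]1[o:4][n:9][c:7](C(C)C)[c:3]1C`

`CC(C)[C:7]#[N+:9][O-:4].C[C:3]#[C:5]Br>>CC(C)[c:7]1[n:9][o:4][c:5](Br)[c:3]1C`

The pair shown is made of two reactions of a single class: each time, from left to right as drawn, a 1,3-dipolar cycloaddition of a nitrile oxide to an alkyne.

The methoxy member and the bromo member differ at one position: the methoxy member has a methoxy group on C5, the bromo member a bromo group there. On the left-hand side of each reaction stand two molecules. One is the nitrile oxide, in which C7 carries an isopropyl group and is triple-bonded to N9, with N9 formally positive and O4, bonded to N9, formally negative. The other is an alkyne whose triple bond joins C3, which carries a methyl group, to C5. On the right-hand side stands one molecule, an isoxazole, with a ring of five atoms in the sequence O4, N9, C7, C3, C5 and no formal charges. Two bonds are new on the right-hand side: C7-C3 forms and O4-C5 forms. Both triple bonds are gone: C7-N9 drops to a double bond, and C3-C5 drops to a double bond. The changed group stands directly on C5 on both sides, an atom whose bonds change: on the left-hand side it is attached to an end of the alkyne, and on the right-hand side to the ring carbon that is bonded to O4 and C3.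

Lower means further towards the negative; at 1.0 kcal/mol or less apart, two reaction energies are too close to call; one definition serves both members: right-hand side less left-hand side, taken between the separate, relaxed molecules of the two sides; the four numbers rest on the structures optimised in the gas phase; what is compared throughout is the electronic reaction energy at B3LYP-D3(BJ)/def2-SVP.

In the gas phase, -89.0 kcal/mol is computed as the reaction energy of the methoxy member, -81.5 kcal/mol as that of the bromo member; the difference comes to 7.5 kcal/mol, and the lower value belongs to the methoxy member.

The methoxy member has a reaction energy of -87.5 kcal/mol in a conductor-like polarizable continuum model of toluene, the bromo member one of -80.1 kcal/mol: a difference of 7.4 kcal/mol, and the methoxy member lies lower.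

On paper, the bromo member's reaction forwards and the methoxy member's backwards add up to an exchange, whose energy is the bromo member's reaction energy less the methoxy member's.

Between the gas phase and the conductor-like model of toluene the shifts in reaction energy are +1.5 kcal/mol for the methoxy member, +1.4 kcal/mol for the bromo member; with its sign, the difference is +7.5 kcal/mol before and +7.4 kcal/mol after the change, 0.1 kcal/mol apart.

From 172 reactions of this class 245 pairs were formed and counted: by size, reaction energies shift by 1.2 kcal/mol in the median and differences change by 0.2 kcal/mol; eight in ten differences change by no more than 0.4 kcal/mol; 156 pairs can be ranked in the gas phase, and in the conductor-like model of toluene the ranking is unchanged in 147, reversed in none and lost, as too close, in 9; the pairs counted for the class include this pair.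

For a pair of the class that was not counted, take the difference as it stands in the gas phase and use that value in the conductor-like model of toluene: eight pairs out of ten stay within 0.4 kcal/mol; the ranking is kept in 147 of 156 ranked pairs; single reaction energies are shifted at least twice as much, 1.2 kcal/mol against 0.2 kcal/mol in the median; the 0.4 kcal/mol reflects how the differences scatter, not how accurate the continuum model is.

The rule, applied to this pair, misses by 0.1 kcal/mol, within the 0.4 kcal/mol allowed; and the methoxy member keeps the lower reaction energy from the gas phase to the conductor-like model of toluene.

How often such an estimate holds was counted on some computed cases of the class; for further cases it may hold less often.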